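Take the step as drawn, `CC(=O)N(C)[C:6](=[CH2:4])[CH-:7][N+:3](C)=[CH2:5]>>CC(=O)N(C)[C:6]1=[CH:7][N:3](C)[CH2:5][CH2:4]1`, and look at what sits on the reacting atoms. C6 carries a nitrogen with a methyl group and an acetyl group on it, and C6 is doubly bonded to the methylene end C4. C7 is a CH carbon with the formal negative charge, joined to C6 on one side and to N3 on the other. N3 holds the formal positive charge, a methyl group, and a double bond to a second methylene end, C5.

The step drawn here, read from left to right, is a 1,5-electrocyclisation of a C-vinyl azomethine ylide.

The two methylene ends have to meet, and C5-C4 is the new bond. C6-C4 drops to a single bond, N3-C5 drops to a single bond, and C7-C6 rises to a double bond. The product as drawn is a five-membered ring with one nitrogen in it, and the nitrogen bearing the acetyl group stays outside that ring.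

How high is the climb to the saddle point? From which point is it counted? How far does the figure move when the method changes on the same geometries, and when a solvent is brought in?

The ground rules come here: energies are given in electronic energy at ωB97M-V/def2-TZVP//B3LYP-D3(BJ)/def2-SVP in the gas phase, unless something else is named, and a barrier is counted from the reactant at its lowest located minimum. The climb to the saddle point comes out as an 8.8 kcal/mol barrier in electronic energy above the reactant at its lowest located minimum at ωB97M-V/def2-TZVP//B3LYP-D3(BJ)/def2-SVP in the gas phase.

A chemist reading that figure also wants its zero. The minimum at the reactant end of the path is a starting point of its own. That minimum gives an 8.8 kcal/mol barrier in electronic energy above the minimum at the reactant end of the path at ωB97M-V/def2-TZVP//B3LYP-D3(BJ)/def2-SVP in the gas phase.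

Now the method. With the saddle point and the minima on both sides kept as optimised at B3LYP-D3(BJ)/def2-SVP, the barrier in electronic energy above the reactant at its lowest located minimum in the gas phase comes to 9.4 kcal/mol at B3LYP-D3(BJ)/def2-SVP, 8.3 kcal/mol at B3LYP-D3(BJ)/6-31G(d), 8.3 kcal/mol at PBE0-D3(BJ)/def2-SVP, 10.0 kcal/mol at ωB97X-D/def2-TZVP and 8.8 kcal/mol at ωB97M-V/def2-TZVP.

Three of those changes can be taken one at a time. One keeps the functional and swaps the basis set. In electronic energy in the gas phase, the change from B3LYP-D3(BJ)/def2-SVP to B3LYP-D3(BJ)/6-31G(d)//B3LYP-D3(BJ)/def2-SVP lowers the barrier, counted from the reactant at its lowest located minimum, by 1.1 kcal/mol. The next keeps the basis set and swaps the functional. In electronic energy in the gas phase, the change from B3LYP-D3(BJ)/def2-SVP to PBE0-D3(BJ)/def2-SVP//B3LYP-D3(BJ)/def2-SVP lowers the barrier, counted from the reactant at its lowest located minimum, by 1.1 kcal/mol. The third swaps both. In electronic energy in the gas phase, the change from B3LYP-D3(BJ)/def2-SVP to ωB97X-D/def2-TZVP//B3LYP-D3(BJ)/def2-SVP moves the barrier, counted from the reactant at its lowest located minimum, by 0.6 kcal/mol, which counts as about the same.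

Last comes the solvent, with two models for each of two solvents. Acetonitrile goes first. Going from the gas phase to a conductor-like polarizable continuum model of acetonitrile at B3LYP-D3(BJ)/def2-SVP, in electronic energy, moves the barrier, counted from the reactant at its lowest located minimum, by 0.6 kcal/mol, which counts as about the same. Going from the gas phase to the SMD (solvation model based on density) continuum model of acetonitrile at B3LYP-D3(BJ)/def2-SVP, in electronic energy, moves the barrier, counted from the reactant at its lowest located minimum, by 0.1 kcal/mol, which counts as about the same. Toluene gets the same treatment. Going from the gas phase to a conductor-like polarizable continuum model of toluene at B3LYP-D3(BJ)/def2-SVP, in electronic energy, moves the barrier, counted from the reactant at its lowest located minimum, by 0.3 kcal/mol, which counts as about the same. Going from the gas phase to the SMD (solvation model based on density) continuum model of toluene at B3LYP-D3(BJ)/def2-SVP, in electronic energy, moves the barrier, counted from the reactant at its lowest located minimum, by 0.1 kcal/mol, which counts as about the same.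

Where does the step lead? The step shows a reaction energy of -37.2 kcal/mol in electronic energy between the minima at the two ends of the path at B3LYP-D3(BJ)/def2-SVP in the gas phase. It has a reaction energy of -43.0 kcal/mol in electronic energy between the minima at the two ends of the path at ωB97M-V/def2-TZVP//B3LYP-D3(BJ)/def2-SVP in the gas phase.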